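I begin with what the forecaster had. It had the two structures, the bonds that change, the level and the medium. It had no number of the calculation. I read the step as drawn: `C/[CH:6]=[CH:3]/OC(F)(F)F.C[C:1](=[O:7])[O:9][OH:2]>>C[C@H:6]1[C@H:3](OC(F)(F)F)[O:2]1.C[C:1]([OH:7])=[O:9]`. As drawn, from left to right, this step is an epoxidation of an alkene by a peracid (the Prilezhaev reaction). Partner A is `C/[CH:6]=[CH:3]/OC(F)(F)F`, which bears C3 and C6, and partner B is `C[C:1](=[O:7])[O:9][OH:2]`, which bears C1, O2, H2, O7 and O9.

Now the atoms. C6 and C3 are the two ends of the double bond. C6 carries the methyl group. C3 carries an oxygen, and that oxygen carries the trifluoromethyl group. On partner B, O2 is bonded to O9 and to H2. O9 is bonded to C1, and C1 is double-bonded to O7.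

I list what must change. C6-O2 forms. C3-O2 forms. H2-O7 forms. O2-H2 breaks. O2-O9 breaks. That makes three bonds that form and two that break. C6-C3 drops to a single bond. C1-O7 drops to a single bond. O9-C1 rises to a double bond.

What would somebody expect from this alone? The forecaster reasoned that the oxygen on C3 would push electron density toward C6. It thought O2 should then approach C6 closely. It argued that the trifluoromethyl group would damp that push. It guessed a length for C6-O2 on that footing. It expected H2 to remain bonded to O2 at the transition state. It thought the transfer to O7 would be coupled to the rest but incomplete. It guessed a length for H2-O7 as well. The forecaster pictured O2-O9 stretched substantially and the carbon-oxygen bonds only partly formed. It concluded that the transition state should be central. It expected the barrier to include the cost of organising the two partners into one rigid arrangement. It reasoned that the trifluoromethyl group would reduce the help from the oxygen on C3. It guessed a single figure for the barrier.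

Now I open the calculation, and I take geometry ahead of everything else. I start at the new bond on C6. The optimised structure has C6-O2 at 2.06 Å at the transition state. The forecast of 2.02 Å for C6-O2 was 0.04 Å too short, which counts as a hit. I move to the other carbon of the pair. C6-O2 at the transition state, 2.06 Å, and C3-O2, 2.04 Å, are about the same.

Then the hydrogen. I look at the bond it is making to O7. The computed saddle point has H2-O7 at 1.56 Å at the transition state. The forecast of 1.52 Å for H2-O7 was 0.04 Å too short, which counts as a hit. For comparison, the same bond stands in the product as H2-O7 at 0.98 Å at the product end of the path. I look across H2 to the oxygen it is leaving. O2-H2 at the transition state, 1.03 Å, is shorter than H2-O7, 1.56 Å. Now the bond between the two peroxy oxygens. In O2-O9 I see O2-O9 at 1.43 Å at the reactant end of the path, then O2-O9 at 1.86 Å at the transition state.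

Lengths are in, and I want a second measure. By bond order is meant the Wiberg bond order in the IAO basis, at B3LYP-D3(BJ)/def2-SVP. The bond order of C6-O2 at the transition state, 0.32, and that of C3-O2, 0.30, are about the same. The bond order of O2-H2 at the transition state, 0.68, is larger than that of O2-O9, 0.49. How far has each bond come? C6-O2 stands at 35% of its change in bond order at the transition state, and C3-O2 stands at 32% of its change in bond order. H2-O7 stands at 16% of its change in bond order, and O2-H2 stands at 14% of its change in bond order. O2-O9 stands at 49% of its change in bond order. On timing, along the path O2-O9 changes before H2-O7. On average the several forming and breaking bonds stand at 29% of their change in bond order at the transition state. I also note a synchronicity of 0.76 at the transition state.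

Now I ask what the saddle point looks like as a whole. The blind forecast that the transition state would be central does not hold: the transition state is early.

The orbitals come next, and I read them ahead of any energy. The gap from the HOMO of partner B to the LUMO of partner A at B3LYP-D3(BJ)/def2-SVP, 7.9 eV, is larger than the gap from the HOMO of partner A to the LUMO of partner B at B3LYP-D3(BJ)/def2-SVP, 6.6 eV.

Now I need energies. What follows is free energy (harmonic, 1 atm) at ωB97M-V/def2-TZVP on geometries from B3LYP-D3(BJ)/def2-SVP in the gas phase, with each barrier counted from the complex of the two partners, wherever nothing else is named. I begin with what each partner pays to reach its shape at the saddle point. The electronic distortion energy of partner A at B3LYP-D3(BJ)/def2-SVP in the gas phase, 2.1 kcal/mol, is smaller than that of partner B, 29.6 kcal/mol. Set against this stands an electronic interaction energy of -19.1 kcal/mol between the two distorted partners at the transition state at B3LYP-D3(BJ)/def2-SVP in the gas phase.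

Then the far end of the path. The step comes out with a -52.6 kcal/mol reaction energy in free energy (harmonic, 1 atm) between the minima at the two ends of the path at ωB97M-V/def2-TZVP//B3LYP-D3(BJ)/def2-SVP in the gas phase.

Last, the climb itself, which has several readings. Level after level on the same structures (the saddle point and the minima on both sides, from B3LYP-D3(BJ)/def2-SVP), the barrier in free energy (harmonic, 1 atm) above the complex of the two partners in the gas phase reads 20.7 kcal/mol at B3LYP-D3(BJ)/def2-SVP, 20.0 kcal/mol at B3LYP-D3(BJ)/def2-TZVP, 34.0 kcal/mol at M06-2X/def2-TZVP, 27.4 kcal/mol at ωB97X-D/6-311+G(d,p) and 30.2 kcal/mol at ωB97M-V/def2-TZVP. The blind forecast of 17.0 kcal/mol for the barrier in free energy (harmonic, 1 atm) above the complex of the two partners at ωB97M-V/def2-TZVP//B3LYP-D3(BJ)/def2-SVP in the gas phase was 13.2 kcal/mol too low.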